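Student: In `CCC[C:6](=[O:1])/[CH:8]=[CH:9]\[O:3][Si:4](C)(C)C>>CCC/[C:6]([O:1][Si:4](C)(C)C)=[CH:8]/[CH:9]=[O:3]`, which bonds have to change, and how far does the barrier of this step depend on the kind of calculation?

Tutor: Begin with the bonds that have to be made and broken: O1-Si4 forms and O3-Si4 breaks. As drawn, from left to right, this step is a 1,5-shift of a silyl group between the two oxygens of a silyl enol ether of a 1,3-dicarbonyl compound.

Now read the reactant from the left. A propyl chain ends at C6, and C6 carries a double bond to O1 as a ketone carbonyl. C6 is also bonded to C8. C8 and C9 each bear one hydrogen and are joined by a double bond, drawn with C6 and O3 on the same side. C9 is bonded to O3 by a single bond, and O3 carries Si4. Si4 bears three methyl groups and stays bonded to all three in this step. The propyl chain has no labelled atom and no bond that changes.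

O1, C6, C8, C9 and O3 make a chain of five atoms, with the silicon attached at one end of it in the reactant and at the other end in the product. The remaining changes lie along that chain: C6-C8 rises to a double bond, C9-O3 rises to a double bond, O1-C6 drops to a single bond and C8-C9 drops to a single bond.

In the product, `CCC/[C:6](=[CH:8]/[CH:9]=[O:3])[O:1][Si:4](C)(C)C`, C9 is an aldehyde carbon and O1 is the silyl ether oxygen on C6. The new double bond C6-C8 is drawn with O1 and C9 on the same side and the propyl chain on the opposite side.

On geometries from B3LYP-D3(BJ)/def2-SVP throughout: electronic energies in the gas phase, with barriers from the reactant at its lowest located minimum.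

At M06-2X/def2-TZVP this step's barrier is 12.2 kcal/mol, at ωB97M-V/def2-TZVP 10.6 kcal/mol: a move by -1.6 kcal/mol.

In its class, 49 steps computed alike, the same change comes to -1.4 kcal/mol in the median and to between -1.9 kcal/mol and -0.8 kcal/mol in eight of ten: this step lies inside that span.

What to allow for on a next step of this class computed alike: 0.6 kcal/mol around the barrier at M06-2X/def2-TZVP with the class's median added, as in eight of ten or more of these steps.

For this step the sum is 10.8 kcal/mol and the barrier at ωB97M-V/def2-TZVP 10.6 kcal/mol: 0.2 kcal/mol apart, within the allowance.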